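Question: what does the step `C/[N:3]=[CH:8]\N.C[C:7](C)([CH:1]=O)[CH3:5]>>C[C:7](C)=[CH2:5].C[N:3]([CH:1]=O)[CH2:8]N` do to its bonds, where does its transition state lie, and how high is its barrier?

At the reactant end of the path stand the two partners. The imine partner, `C/[N:3]=[CH:8]\N`, has a methyl group on N3, and its carbon C8 carries an amino group and one hydrogen. The aldehyde partner, `C[C:7](C)([CH:1]=O)[CH3:5]`, has its carbonyl carbon C1 joined to the quaternary carbon C7. C7 also holds three methyl groups, and the one with carbon C5 is the one that matters, for its hydrogen H5 is transferred in this step. The two structures on the far side are `C=C(C)C` and `CN(C=O)CN`.

Comparing the drawings gives the list of changes. C1-N3 forms, and H5-C8 forms. C5-H5 breaks, and C7-C1 breaks. C7-C5 rises to a double bond, while C8-N3 drops to a single bond. The formyl group has moved from C7 to N3, and H5 has moved from C5 to C8. At the transition state the reacting atoms form a ring of six atoms: C1, C7, C5, H5, C8 and N3.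

Three questions stay open. Do the bonds change together or one after the other? Where does the transition state lie? How high is the barrier?

Two conventions apply from here on. For the energies, unless something else is named, an energy here is an electronic energy at B3LYP-D3(BJ)/def2-SVP in the gas phase, and a barrier is counted from the complex of the two partners. The bond orders are of Wiberg's kind, in the IAO basis and the charges are IAO charges.

Four distances are the ones to read along the path: those of the two bonds that form and of the two bonds that break. At 1% of the stretch of the path in which the bonds change the electronic energy at B3LYP-D3(BJ)/def2-SVP in the gas phase is 9.4 kcal/mol above the complex of the two partners, with H5-C8 at 2.88 Å (bond order 0.00), C1-N3 at 2.08 Å (0.26), C5-H5 at 1.10 Å (0.96), C7-C1 at 1.56 Å (0.92).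

Now the sequence of the bond changes. Along the path the bonds change in one stage. Within the path, along the path C1-N3 changes before H5-C8. In the same way, along the path C1-N3 changes before C5-H5. The bond that breaks at the carbonyl carbon is also part of this sequence: along the path C1-N3 changes before C7-C1. Each bond has its own mark on the stretch, the place of the midpoint of its change. C1-N3 reaches half of its change at 48% of the stretch of the path in which the bonds change. C7-C1 reaches half of its change at 69% of that stretch. H5-C8 reaches half of its change at 83% of that stretch, and C5-H5 reaches half of its change at 83% of that stretch.

Where, then, does the transition state lie? The transition state lies at 78% of that stretch. Judged by how far the bond changes have come, the transition state is central.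

How high is it? The climb comes out as a 48.8 kcal/mol barrier in electronic energy above the complex of the two partners at B3LYP-D3(BJ)/def2-SVP in the gas phase. Beside it stands a 61.6 kcal/mol barrier in electronic energy above the complex of the two partners at ωB97M-V/def2-TZVP//B3LYP-D3(BJ)/def2-SVP in the gas phase.

What remains is the molecule at the saddle point itself, with H5 between C5 and C8 and with the pair C7 and C1 to inspect. At 78% of the stretch of the path in which the bonds change the electronic energy at B3LYP-D3(BJ)/def2-SVP in the gas phase is 48.8 kcal/mol above the complex of the two partners, with H5-C8 at 1.62 Å (bond order 0.24), C1-N3 at 1.43 Å (1.03), C5-H5 at 1.20 Å (0.70), C7-C1 at 2.27 Å (0.29). The point at 78% of that stretch is not the path's end: its energy stands 53.2 kcal/mol above the minimum at the product end of the path. The calculation adds a reaction energy in electronic energy between the minima at the two ends of the path at B3LYP-D3(BJ)/def2-SVP in the gas phase that comes to -4.4 kcal/mol.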